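Exam question: trace the step `CC[S@+:1]([CH2:8][CH3:4])[CH-:5]c1ccccc1>>[CH2:4]=[CH2:8].CC[S:1][CH2:5]c1ccccc1` along its path, from the reactant end to the product end, and state how high its barrier is.

H4-C5 has to form, H4-C4 and C8-S1 have to break, and C4-C8 rises to a double bond. In the reactant `CC[S@+:1]([CH2:8][CH3:4])[CH-:5]c1ccccc1`, S1 bears the positive formal charge and three carbons: C5, C8 and the carbon of an ethyl group that carries no label. C5 bears the negative formal charge, a phenyl ring and one hydrogen. The reactant is neutral overall, with its two formal charges on the neighbouring atoms S1 and C5. C8 is joined to C4, and C4 carries H4, so these two carbons make up the second ethyl group. H4 has to pass from C4 to C5, and C5 stays on S1. The step turns one molecule into two: `[CH2:4]=[CH2:8]` holds C4 and C8, and the sulfide `CC[S:1][CH2:5]c1ccccc1` holds S1, the unlabelled ethyl group and C5, which now carries the former H4 as well as the phenyl ring. In the sulfide, S1 and C5 carry no formal charge. The step drawn here, read from left to right, is an alpha',beta elimination of a free sulfonium ylide over five centres, the ylide carbon taking the beta hydrogen, giving an alkene and a sulfide. The atoms to follow are H4, C4, C8, S1 and C5.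

Now to the calculation. The level here is B3LYP-D3(BJ)/def2-SVP in the gas phase and the kind of energy electronic energy, save where another is named; a barrier is measured from the minimum at the reactant end of the path. The charges are IAO charges and the bond orders are of Wiberg's kind, in the IAO basis.

Look at H4-C5, H4-C4 and C8-S1: at 23% of the stretch of the path in which the bonds change the electronic energy at B3LYP-D3(BJ)/def2-SVP in the gas phase is 5.3 kcal/mol above the minimum at the reactant end of the path, with H4-C5 at 2.21 Å (bond order 0.05), H4-C4 at 1.11 Å (0.90), C8-S1 at 2.06 Å (0.65).

Where does the transition state lie? The transition state comes at 57% of the stretch of the path in which the bonds change. How high is that point? In the calculation the climb comes out as a barrier of 12.2 kcal/mol above the minimum at the reactant end of the path, in electronic energy at B3LYP-D3(BJ)/def2-SVP in the gas phase. Beside it stands a barrier of 21.6 kcal/mol above the minimum at the reactant end of the path, in electronic energy at ωB97M-V/def2-TZVP//B3LYP-D3(BJ)/def2-SVP in the gas phase. How far have the forming and breaking bonds come at the transition state? The three forming and breaking bonds have made 39% of their change in bond order at the transition state, on average: by that measure (under 40% early, over 60% late) it is early; where it lies on the way, in per cent of the stretch, is another measure.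

Do H4-C4 and H4-C5 change together or one after the other? Along the path H4-C4 and H4-C5 change together. How does C8-S1 stand against H4-C4 at the transition state? At the transition state, C8-S1 is further along than H4-C4.

Look again at H4-C5, H4-C4 and C8-S1 for the next point of the path: at 75% of the stretch of the path in which the bonds change the electronic energy at B3LYP-D3(BJ)/def2-SVP in the gas phase is 5.7 kcal/mol below the minimum at the reactant end of the path, with H4-C5 at 1.12 Å (bond order 0.83), H4-C4 at 1.81 Å (0.09), C8-S1 at 2.55 Å (0.14). The path goes on beyond the point at 75% of that stretch: the energy there is still 18.6 kcal/mol above the minimum at the product end of the path. For the whole step the calculation finds a -24.3 kcal/mol reaction energy between the minima at the two ends of the path, in electronic energy at B3LYP-D3(BJ)/def2-SVP in the gas phase.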